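Across the step every bond stays in place, and the start and the finish are drawn alike; only the arrangement about one bond changes. The first case is `CO[C@@H]1[C@@H](O)[C@@H](O)[C@H](Oc2ccc3c[c:4]([NH:3][C:7](=[O:1])[CH2:2][CH3:5])c(=O)oc3c2C)OC1(C)C`, molecule A. Its nitrogen N3 bears H3, joins the carbonyl carbon C7 and joins C4 of a lactone ring fused to a benzene ring. That benzene ring carries a methyl group and, through an ether oxygen, a saturated oxygen-containing ring with a methoxy group, a pair of hydroxyl groups and a pair of methyl groups on one carbon. The second case is `CC[C:12]([NH:8][c:11]1ccnc(Sc2c(C)nc(N3CCN(C)CC3)nc2C)n1)=[O:10]`, molecule B. Its nitrogen N8 bears H8, joins the carbonyl carbon C12 and joins C11 of a pyrimidine ring. A sulfur atom links that ring to a second pyrimidine, which carries a pair of methyl groups and a piperazine ring with a methyl group on its far nitrogen. In each the step is a turn around the carbon-nitrogen bond in an N-aryl amide. Alike at the moving part are the ethyl group on the carbonyl carbon, the single hydrogen on nitrogen and the aromatic ring on nitrogen. A neural network potential named OrbMol v2 produced both energies and geometries. What differs there is the neighbourhood of the ring atom: C4 stands beside the lactone carbonyl carbon, whereas C11 is bonded to a ring nitrogen. Gas-phase electronic energy is meant, counted from the first minimum. The calculation finds a 17.3 kcal/mol barrier for molecule A and an 11.9 kcal/mol barrier for molecule B. A single starting conformer stands behind each barrier. Molecule A comes first. The second minimum of molecule A sits 6.8 kcal/mol above the first, which leaves a barrier of 10.5 kcal/mol for the way back of molecule A. The side of O1 of molecule A is held by C4 at the outset and by H3 at the finish. At the top C4 and H3 of molecule A straddle the carbonyl plane and lean toward O1. The dihedral angle O1-C7-N3-H3 of molecule A reads 68° at the top, against about 175° at the outset and about 15° at the finish. The dihedral angle O1-C7-N3-C4 of molecule A goes from about 0° at the outset to -67° at the top and to about 180° at the finish. N3-C4 of molecule A turns as well on the way. At the outset C7-N3 of molecule A is 1.37 Å, at the top 1.45 Å, at the finish 1.38 Å. The angle sum at N3 of molecule A moves from 360° through about 345° at the top to 359°. OrbMol v2 approximates ωB97M-V/def2-TZVPD. C7-O1 of molecule A is 1.22 Å at the outset, 1.20 Å at the top and 1.21 Å at the finish. At the top C7-C2 of molecule A comes to 1.50 Å; it is 1.52 Å at the outset and 1.51 Å at the finish. A turn about C2-C7 of molecule A comes with the motion; the dihedral angle C5-C2-C7-O1 of molecule A is about -25° at the outset, 1° at the top and about 80° at the finish. Each molecule has a single located saddle point here, and more may exist. Molecule B follows. H8 and C11 of molecule B trade places: H8 is on the side of O10 at the outset, C11 at the finish. C12-N8 of molecule B reads 1.46 Å at the top, against 1.40 Å at the outset and 1.40 Å at the finish. Counted from the start, the final form of molecule B is 5.5 kcal/mol higher. Which of the pair stands above the other at the top? Molecule A has the higher barrier, 5.4 kcal/mol above that of molecule B. The ring on nitrogen and the far end of each drawing both vary between the pair. These are different molecules, so a gap in barrier need not come from the axis alone.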